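`C[CH:1]=[N+:2]=[N-:5].c1cc(C[C:3]#[CH:7])co1`

Five atoms make the ring: C1, N2, N5, C3 and C7. I take the methyl member to draw it: `C[CH:1]=[N+:2]=[N-:5].c1cc(C[C:3]#[CH:7])co1>>C[C@@H:1]1[N:2]=[N:5][C:3](Cc2ccoc2)=[CH:7]1`. I read the left side. C1 carries the group, N2 is the middle nitrogen, and N5 is the terminal nitrogen. On the other molecule, C7 is the end of the triple bond that bears hydrogen. C3 is the end that carries the methylene link to the ring with the oxygen.

Now the right side. C1-C7 is a new bond. N5-C3 is a new bond. Two bonds form, and the ring is closed. C1-N2 drops to a single bond. C7-C3 is triple on the left and double on the right. C1 ends up as the one saturated ring carbon, with its hydrogen and its group.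

All four members run this same step. The partner is the same in each: `C#CCc1ccoc1`. The difference sits on C1 itself, a ring atom. I write the four diazo partners down: `CC=[N+]=[N-]` has methyl, `COC(=O)C=[N+]=[N-]` has methoxycarbonyl, `CCC=[N+]=[N-]` has ethyl and `CC(=O)C=[N+]=[N-]` has acetyl.

I sort them by the atom bonded to C1. In methyl and ethyl, that atom is a carbon with single bonds alone. In methoxycarbonyl and acetyl, it is a carbonyl carbon. That gives me two pairs. Ethyl extends methyl by a methylene. Acetyl and methoxycarbonyl differ on the other side of the carbonyl: a plain methyl against an oxygen that bears a methyl. The acetyl and methoxycarbonyl members are s-trans at the transition state.

Two questions are open. How high is each barrier? Which other quantity changes from member to member along with it? I will take one quantity at a time.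

Barriers now. Energies are given in electronic energy at ωB97M-V/def2-TZVP//B3LYP-D3(BJ)/def2-SVP in the gas phase and a barrier is counted from the separated molecules, unless something else is named. In the calculation, in rising order of the barrier in electronic energy above the separated molecules at ωB97M-V/def2-TZVP//B3LYP-D3(BJ)/def2-SVP in the gas phase: the ethyl member, 13.5 kcal/mol, and the methyl member, 14.1 kcal/mol, about the same; the acetyl member, 17.0 kcal/mol; the methoxycarbonyl member, 18.7 kcal/mol. Across the series I get a range of 5.2 kcal/mol between the lowest and the highest value of the barrier in electronic energy above the separated molecules at ωB97M-V/def2-TZVP//B3LYP-D3(BJ)/def2-SVP in the gas phase in the series.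

I turn to the step as a whole, from the left side to the right side. For these four, in rising order of the reaction energy in electronic energy between the separate, relaxed molecules of the two sides at ωB97M-V/def2-TZVP//B3LYP-D3(BJ)/def2-SVP in the gas phase: the ethyl member, -61.2 kcal/mol, and the methyl member, -60.9 kcal/mol, about the same; the acetyl member, -51.3 kcal/mol; the methoxycarbonyl member, -49.1 kcal/mol. Does the reaction energy go along with the barrier here? Among the four members, in every pair that differs in both, the lower barrier in electronic energy above the separated molecules at ωB97M-V/def2-TZVP//B3LYP-D3(BJ)/def2-SVP in the gas phase goes with the lower reaction energy between the separate, relaxed molecules of the two sides.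

I go back to the atoms of the ring. The charges are IAO charges and the bond orders are of Wiberg's kind, in the IAO basis, at B3LYP-D3(BJ)/def2-SVP. C1 carries the varied group, and I look there next. On this atom, in rising order of the charge on C1 at the transition state: the methoxycarbonyl member, -0.17 e, and the acetyl member, -0.16 e, about the same; the ethyl member, -0.13 e, and the methyl member, -0.12 e, about the same. Does the charge on C1 go along with the barrier here? Among the four members, in every pair that differs in both, the lower barrier in electronic energy above the separated molecules at ωB97M-V/def2-TZVP//B3LYP-D3(BJ)/def2-SVP in the gas phase goes with the less negative charge on C1 at the transition state; in one further pair the barrier differs though that charge does not.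

Now N5, the terminal nitrogen, which takes the new bond to C3. For this atom, in rising order of the charge on N5 at the transition state: the ethyl member, -0.13 e, and the methyl member, -0.12 e, about the same; the acetyl member, -0.08 e, and the methoxycarbonyl member, -0.07 e, about the same. Does the charge on N5 go along with the barrier here? Among the four members, in every pair that differs in both, the lower barrier in electronic energy above the separated molecules at ωB97M-V/def2-TZVP//B3LYP-D3(BJ)/def2-SVP in the gas phase goes with the more negative charge on N5 at the transition state; in one further pair the barrier differs though that charge does not.

Next I read the two carbons of the triple bond, C7 and C3. The methyl member carries -0.26 e on C7 at the transition state of the methyl member and -0.06 e on C3. The methoxycarbonyl member carries -0.23 e on C7 at the transition state of the methoxycarbonyl member and -0.04 e on C3.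

How far have the two new bonds come at the transition state? The transition state is early in all four members. The two forming bonds have made 25% of their change in bond order on average at the transition state of the methyl member, and the two forming bonds have made 29% of their change in bond order on average at the transition state of the methoxycarbonyl member. The two forming bonds have made 25% of their change in bond order on average at the transition state of the ethyl member, and the two forming bonds have made 28% of their change in bond order on average at the transition state of the acetyl member.

One thing remains for me to settle. How evenly do C1-C7 and N5-C3 change? In rising order of the synchronicity at the transition state: the ethyl member, 0.83, and the methyl member, 0.83, about the same; the acetyl member, 0.90, and the methoxycarbonyl member, 0.90, about the same.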